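`C[N:2]1[C:7](=O)[CH2:3][C@H:6]1C=O`

The bonds at issue are C3-C7 and C6-N2, both in the ring on the left of the drawn reaction `C[N:2]1[C:7](=O)[CH2:3][C@H:6]1C=O>>C[N:2]=[C:7]=O.O=C[CH:6]=[CH2:3]`. As drawn, from left to right, this step is a [2+2] cycloreversion of a beta-lactam to an alkene and an isocyanate. The reactant `C[N:2]1[C:7](=O)[CH2:3][C@H:6]1C=O` is a four-membered lactam whose ring runs from N2 through C7 and C3 to C6 and back to N2. N2 carries a methyl group, C7 is the ring's carbonyl carbon and C3 is a methylene. C6 bears one hydrogen and a formyl group, and its configuration is drawn. The product side holds two separate molecules: the isocyanate `C[N:2]=[C:7]=O`, built on N2 and C7, and the alkene `[CH2:3]=[CH:6]C=O`, with C3 as its methylene end and the formyl group on C6. C3-C7 breaks, and C6-N2 breaks. N2-C7 rises to a double bond, and C3-C6 rises to a double bond. No two atoms that are unbonded in the reactant are bonded in the products. C6 is no stereocentre in the alkene. Both levels are run on one set of geometries, from B3LYP-D3(BJ)/def2-SVP; the comparison is of electronic energies in the gas phase; each reaction energy is taken between the separate, relaxed molecules of the two sides. For this step the calculation gives a reaction energy of 9.9 kcal/mol at B3LYP/def2-SVP and of 15.1 kcal/mol at B3LYP-D3(BJ)/def2-SVP; that is a shift of +5.2 kcal/mol. Within the class, over 46 counted steps, the shift has its median at +5.2 kcal/mol; +4.4 kcal/mol to +6.2 kcal/mol holds eight of ten; this step is among those counted and lies inside that span. As to a further step of the class, the estimate of the reaction energy at B3LYP-D3(BJ)/def2-SVP is the value at B3LYP/def2-SVP plus 5.2 kcal/mol, allowing 1.0 kcal/mol (how far that span reaches from its median); it is the shift's spread that the margin measures: how near either level comes to the true value is another matter. On this step 9.9 kcal/mol plus 5.2 kcal/mol gives 15.1 kcal/mol, which is the value computed at B3LYP-D3(BJ)/def2-SVP to the tenth.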